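`n1cccc([CH2:5][n:7]2[c:2]([n:8]nn2)-[c:6]2[cH:1]c(cc[c:3]2[Cl:9])Cl)c1`

The bond C6-C2 is where this molecule moves, a single bond tying a chlorinated benzene ring to a tetrazole ring. Here is the whole structure: `n1cccc([CH2:5][n:7]2[c:2]([n:8]nn2)-[c:6]2[cH:1]c(cc[c:3]2[Cl:9])Cl)c1`. The motion is the passage of two linked aromatic rings through one plane. Both C6 and C2 belong to their aromatic rings, and each ring presents an edge on either side of the bond, which makes the atoms on those edges the ones to read first. Behind both energies and geometries stands a neural network potential named OrbMol v2. Now look at what sits on those edges. Of the four atoms beside the axis, C1 bears a hydrogen, C3 bears a chlorine, N8 is bare and N7 bears a methylene carbon. That methylene carbon links N7 to a pyridine ring, which rides along on the tetrazole side of the axis. The benzene ring holds its other chlorine on the carbon next to C1, out of the way of the passing tetrazole edge.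

The drawing leaves several things open. Does C3 go past N8 or past N7? How far from a shared plane do the rings sit at rest? How tight do the contacts get in passing? What does the passage cost, and do the two minima sit level?

Start with the route. At the transition state C3 faces N8 and C1 faces N7. At the saddle point the angle between the two ring planes comes to 1°; it is about 70° in the first minimum and about 70° in the second minimum. The torsion C3-C6-C2-N7 measures -179° in the transition structure. Now the contacts on each edge. At the transition state, where C3 meets N8, Cl9···N8 is down to 2.89 Å. At the transition state, where C1 meets N7, H1···H5 is down to 1.98 Å. Then the frame around the axis itself. At the saddle point the angle C3-C6-C2 comes to 123°; it is 122° in the first minimum and 122° in the second minimum. C6-C2 is 1.47 Å in the first minimum, 1.48 Å at the transition state and 1.47 Å in the second minimum. The potential approximates ωB97M-V/def2-TZVPD. Now to the cost of the passage. The measure is gas-phase electronic energy, from the starting minimum, where nothing else is named. The molecule climbs a 9.1 kcal/mol barrier in electronic energy alongside a free energy barrier of 9.9 kcal/mol at 298 K (Grimme's treatment of low modes). A single starting conformer stands behind the barrier. The second minimum sits 1.4 kcal/mol above the first in electronic energy. In free energy at 298 K, the end minus the start is 1.2 kcal/mol. From that end point the molecule faces a barrier of 7.7 kcal/mol in electronic energy for the way back. The passage with C3 facing N7 was not computed.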